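The problem: dihydrogen reacts with an acyl nitrite in one step, `C[C:5](=O)[O:8][N:6]=[O:4].[H][H]>>C[CH:5]=O.[NH+:6]([O-:4])=[O:8]`. How high is the barrier, and how long are the four forming and breaking bonds at the transition state? For the convention of the answer, what follows is electronic energy at B3LYP-D3/TZVP in the gas phase wherever nothing else is named, with each barrier counted from the separate reactants, each as the data set optimised it on its own. The energies are the RGD1 data set's own, at B3LYP-D3/TZVP; the set assigned the saddle point to this reaction with a trained classifier and reports no path followed from it at a DFT level; bond orders and charges are ours, at B3LYP-D3(BJ)/def2-SVP on the data set's geometries.

Which bonds change? In the reactant `C[C:5](=O)[O:8][N:6]=[O:4]`, C5 is the carbonyl carbon; it carries a methyl group and is bonded to O8, which is bonded to N6, and N6 is double-bonded to O4. The other reactant is `[H][H]`. In the products, Ha sits on C5 as the aldehyde hydrogen of `C[CH:5]=O`, and Hb sits on N6 in `[O:8]=[NH+:6][O-:4]`. So C5-Ha forms and N6-Hb forms, while Ha-Hb breaks and C5-O8 breaks. The methyl group and the carbonyl oxygen are drawn alike on both sides.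

What shape does the transition state have? The reacting atoms C5, O8, N6, Hb and Ha close a ring of five atoms.

What would one expect for the barrier from the structures alone? The forecaster reasoned that dihydrogen is a poor partner, since its bond was thought to be strong and nonpolar. It reasoned that four bonding changes would have to share one cyclic transition state. The forecaster judged that the carbonyl carbon could accept a hydride-like Ha, and that the nitroso group should make O8 a good leaving group. The forecaster argued that placing the hydrogen on nitrogen should give the poorer tautomer, so it expected no great energy release. It therefore expected a high barrier.

What does the calculation give for the energies? For the climb it gives a 46.4 kcal/mol barrier in electronic energy at B3LYP-D3/TZVP in the gas phase (above the separate reactants, each as the data set optimised it on its own). On the barrier, the blind forecast of 52.0 kcal/mol for the barrier in electronic energy at B3LYP-D3/TZVP in the gas phase (above the separate reactants, each as the data set optimised it on its own) came out 5.6 kcal/mol too high. Between the two sides the calculation gives a reaction energy of 2.1 kcal/mol in electronic energy at B3LYP-D3/TZVP in the gas phase (between the molecules of the two sides, each as the data set optimised it on its own). For the way back it gives a 44.4 kcal/mol reverse barrier in electronic energy at B3LYP-D3/TZVP in the gas phase (above the separate products, each as the data set optimised it on its own).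

What would one expect for the two breaking bonds? The forecaster expected the carbon-oxygen bond to be stretched clearly beyond its normal length at the saddle point. It expected the bond between the two hydrogens to be only moderately elongated, since it thought that the two new bonds to hydrogen would still be forming.

How long are the bonds in the calculated geometry? For the acyl-oxygen bond the calculation gives a C5-O8 distance of 1.92 Å at the transition state, and for dihydrogen an Ha-Hb distance of 0.90 Å. On the carbon-oxygen distance, the forecast of 1.95 Å for C5-O8 came out 0.03 Å too long, which counts as a hit. On the distance between the hydrogens, the forecast of 1.05 Å for Ha-Hb came out 0.15 Å too long, which counts as a hit. For the two new bonds the calculation gives an N6-Hb distance of 1.48 Å and a C5-Ha distance of 1.55 Å.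

How far has each bond come? For the terms used here, bond orders are Wiberg bond orders in the IAO basis and charges are IAO charges, at B3LYP-D3(BJ)/def2-SVP on the data set's geometries. On the breaking bonds: C5-O8 stands at 62% of its change in bond order at the transition state, and Ha-Hb stands at 50% of its change in bond order. On the forming bonds: N6-Hb stands at 38% of its change in bond order, and C5-Ha stands at 38% of its change in bond order. On the forming pair, at the transition state, N6-Hb and C5-Ha are about equally far along. Set against either of them, at the transition state, C5-O8 is further along than N6-Hb, and at the transition state, C5-O8 is further along than C5-Ha. Over all four, the four forming and breaking bonds have made 47% of their change in bond order on average at the transition state, and this is a central transition state. The calculation also gives a synchronicity of 0.87 at the transition state.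

How do the two hydrogens differ in charge? The calculation gives a charge of -0.07 e on Ha at the transition state and a charge of 0.14 e on Hb.

The answer: a barrier of 46.4 kcal/mol in electronic energy at B3LYP-D3/TZVP in the gas phase (above the separate reactants, each as the data set optimised it on its own); N6-Hb at 1.48 Å and C5-Ha at 1.55 Å and Ha-Hb at 0.90 Å and C5-O8 at 1.92 Å at the transition state.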